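The forecaster could see two drawn molecules, the product, the list of bonds that change, the method and the medium. It could see no energy, no distance and no bond order from the calculation.

What do the drawings themselves say? Partner A is `CC(=O)[C:4]#[N+:7][O-:1]`, which bears O1, C4 and N7, and partner B is `[CH2:2]=[CH:5]c1cccs1`, which bears C2 and C5. In partner A an acetyl group is attached to C4, and the formally negative O1 stands at the other end of the three-atom unit. In partner B the thiophene ring is attached to C5, while C2 is the methylene end. C4-C2 forms and O1-C5 forms, so a five-membered ring closes in the product, with the thiophene ring on the carbon next to oxygen.

How did the forecaster come to its lengths? The forecaster reasoned that the acetyl group would make C4 electrophilic and that the thiophene ring would make C2 the nucleophilic end. It reasoned that the thiophene ring should also support positive character at C5. The carbon-carbon bond was therefore expected to be the more developed of the two at the saddle point, and the carbon-oxygen contact was expected to be the longer one.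

How did it come to its barrier? The forecaster thought that the electronic part should be low for this kind of cycloaddition, given both substituents. It expected that bringing two molecules into one would add a free-energy penalty on top.

Where on the path did it put the saddle point? The forecaster argued that a strongly exergonic step with both new bonds still long should have an early transition state.

Now the geometry of the saddle point, where the reacting atoms form a ring of five. The optimised structure has C4-C2 measuring 2.19 Å at the transition state. For this carbon-carbon distance, the forecast of 2.15 Å for C4-C2 came out 0.04 Å too short, which counts as a hit. The other closing contact is O1-C5 measuring 2.79 Å. The forecast of 2.45 Å for O1-C5 came out 0.34 Å too short.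

How high is the climb? A convention comes in here: unless something else is named, an energy here is a free energy (low modes after Grimme, 1 M) at PBE0-D3(BJ)/def2-TZVP on geometries from B3LYP-D3(BJ)/def2-SVP in the gas phase, and a barrier is counted from the separated molecules. The calculation finds a 16.7 kcal/mol barrier in free energy (low modes after Grimme, 1 M) above the separated molecules at PBE0-D3(BJ)/def2-TZVP//B3LYP-D3(BJ)/def2-SVP in the gas phase. Set against that figure, the blind forecast of 19.0 kcal/mol for the barrier in free energy (low modes after Grimme, 1 M) above the separated molecules at PBE0-D3(BJ)/def2-TZVP//B3LYP-D3(BJ)/def2-SVP in the gas phase came out 2.3 kcal/mol too high. The step ends with a -32.4 kcal/mol reaction energy in free energy (low modes after Grimme, 1 M) between the separate, relaxed molecules of the two sides at PBE0-D3(BJ)/def2-TZVP//B3LYP-D3(BJ)/def2-SVP in the gas phase.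

How far have the bonds come at the saddle point? A word on the measures: the charges are IAO charges and the bond orders are of Wiberg's kind, in the IAO basis, at B3LYP-D3(BJ)/def2-SVP. By these measures C4-C2 has made 27% of its change in bond order at the transition state, and O1-C5 has made 12% of its change in bond order. In the mean, the two forming bonds have made 19% of their change in bond order on average. As to the position on the path, the blind forecast that the transition state would be early holds: the saddle point is early.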